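In `COC(=O)[C:1]1=[C:5](Oc2ccccc2)[O:9][C:4](=[O:7])[C:6]1=[O:8]>>COC(=O)[C:1]([C:5](Oc1ccccc1)=[O:9])=[C:6]=[O:8].[C-:4]#[O+:7]`, do O9-C4 and C4-C6 both have to break, and which bonds have to be made?

The step drawn here, read from left to right, is a loss of carbon monoxide from a furan-2,3-dione to an alpha-oxoketene. O9-C4 and C4-C6 both break. As for bonds made, the drawing has no new link between atoms that were apart. The reactant `COC(=O)[C:1]1=[C:5](Oc2ccccc2)[O:9][C:4](=[O:7])[C:6]1=[O:8]` is a five-membered ring of C1, C5, O9, C4 and C6, with a double bond between C1 and C5. C1 carries the methyl ester group outside the ring, and C5 carries the phenoxy group. O9 is the ring oxygen, bonded to C5 and C4. C4 bears the carbonyl oxygen O7, C6 bears the carbonyl oxygen O8, and C6 closes the ring to C1. C4 is the atom shared by both breaking bonds, and O7 is its third neighbour's place in the drawing: C4 departs with O7 as carbon monoxide, `[C-:4]#[O+:7]`, drawn with a triple bond, a formal minus charge on C4 and a formal plus charge on O7. The other product, `COC(=O)[C:1](=[C:6]=[O:8])[C:5](=[O:9])Oc1ccccc1`, is an open chain. In it C1-C5 drops to a single bond, C6-C1 rises to a double bond, and O9-C5 rises to a double bond. C5 is now the carbonyl carbon of a phenyl ester, and C6 bears two double bonds, one to C1 and one to O8.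

Counted from the reactant at its lowest located minimum: electronic energies, gas phase, geometries from B3LYP-D3(BJ)/def2-SVP throughout. At B3LYP-D3(BJ)/def2-SVP this step's barrier is 19.6 kcal/mol, at ωB97M-V/def2-TZVP 19.7 kcal/mol: a move by +0.1 kcal/mol. Its class, 334 steps computed alike, has a median of -0.5 kcal/mol for that change, with eight of ten from -2.5 kcal/mol to +0.1 kcal/mol: this step lies at the upper edge of that span. The class's median move is small, -0.5 kcal/mol, so it is the allowance that counts; take the barrier at B3LYP-D3(BJ)/def2-SVP of a next step computed alike and add the median of its class; the barrier at ωB97M-V/def2-TZVP should lie within 2.0 kcal/mol of that: the sum lay that near in eight of ten or more of the steps counted. On this step itself the barrier at B3LYP-D3(BJ)/def2-SVP lies 0.1 kcal/mol from the one at ωB97M-V/def2-TZVP; the median added brings it to 19.1 kcal/mol, 0.6 kcal/mol away: within the allowance; here the barrier at B3LYP-D3(BJ)/def2-SVP taken as it is lies nearer than the sum. The 334 steps counted include this step.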